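The forecaster could see the structures, the bonds that change, the level and the medium, and it could see no number of the calculation. The step as drawn is `[cH:3]1[cH:2]c(S(N[C@H]2CC=CCN(O)C2=O)(=O)=O)cc[c:1]1Oc1ccc(cc1)Cl.F[C:6](F)F>>N(S(=O)(=O)C1=[CH:2][C@@H:3]([C:6](F)(F)F)[C:1](Oc2ccc(cc2)Cl)C=C1)[C@@H]1C(N(O)CC=CC1)=O`. The drawing shows an addition of a small carbon radical to a ring carbon of a six-membered aromatic ring.

In the substrate, C1 carries the aryloxy oxygen, and C3 is bonded to C1 and to C2. C2 is bonded to the ring carbon that bears the sulfonyl group. The radical carbon C6 carries three fluorine atoms. One bond forms, C3-C6. In the product, C3 carries a hydrogen and the trifluoromethyl group, and C1 is drawn as the radical centre. C3-C1 and C2-C3 each drop to a single bond.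

The forecaster expected the new bond to be strong and the step to be clearly exothermic. It reasoned that such a step should have an early transition state with a long forming bond. The forecaster pictured the trifluoromethyl radical as strongly electrophilic and thought it would seek electron-rich ring positions. It judged C3 to be such a position because the oxygen on C1 should raise the electron density there. It reasoned that the sulfonyl group would withdraw only inductively at this carbon. Attack at C3 should place unpaired spin on C1, where the oxygen could stabilise it. Polar charge transfer from the ring to the radical should further stabilise the transition state. Dispersion attraction between the radical and the large substrate should lower the barrier as well. The forecaster concluded that the barrier should lie a little below that of an unsubstituted benzene ring.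

Now the calculation. Values are gas-phase electronic energy, counted from the separated molecules. OrbMol v2 (a neural network potential) provided energies and geometries.

The calculation assigns the addition a reaction energy that comes to -23.5 kcal/mol between the separate, relaxed molecules of the two sides. To its transition state belongs a barrier that comes to 2.7 kcal/mol. The blind forecast of 3.0 kcal/mol for the barrier came out 0.3 kcal/mol too high. The path started from a single initial conformer.

The geometry comes next, beginning with the two ring bonds at the attacked carbon. The optimised structures give C3-C1 measuring 1.39 Å in the path's first minimum and C2-C3 at 1.38 Å at the path's reactant end. Beside these stand C3-C1 at 1.42 Å at the saddle point and C2-C3 at 1.40 Å at the transition state. Then come C3-C1 at 1.50 Å at the path's end and C2-C3 at 1.50 Å at the path's end. The new bond shows a C3-C6 separation of 1.54 Å in the path's last minimum. Set against that stands C3-C6 at 2.21 Å in the transition structure. The forecast of 2.38 Å for C3-C6 ended up 0.17 Å too long. The potential imitates ωB97M-V in def2-TZVPD. To agree with DFT on like steps, the energy of the separated reactants was raised by four tenths of a kcal/mol.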